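In the diene `N#C[C:8]([CH:4]=[CH2:1])=[CH2:9]` the cyano group sits on C8, which is bonded to the methylene end C9 and, through C4, to the methylene end C1. In the alkyne `O=[N+]([O-])[C:6]#[C:2]C(F)(F)F` a nitro group sits on C6 and a trifluoromethyl group on C2. The change as drawn is `N#C[C:8]([CH:4]=[CH2:1])=[CH2:9].O=[N+]([O-])[C:6]#[C:2]C(F)(F)F>>N#C[C:8]1=[CH:4][CH2:1][C:6]([N+](=O)[O-])=[C:2](C(F)(F)F)[CH2:9]1`. As drawn, from left to right, this step is a Diels-Alder reaction with an alkyne as the dienophile. The new bonds C1-C6 and C9-C2 form. In the drawn product C4-C8 rises to a double bond, C1-C4 and C8-C9 drop to single bonds, and the triple bond C6-C2 becomes a double bond.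

The forecaster expected the nitro and trifluoromethyl groups to make the alkyne a very strong acceptor. It reasoned that the cyano group on C8 would pull on the diene too and leave the partners mismatched. The forecaster argued that the mismatch should raise the barrier somewhat. The forecaster judged that the barrier would result from the balance of this activation and this mismatch. The forecaster mistakenly reasoned that the triple bond should be a poorer store of energy than the sigma bonds that replace one of its pi components (that weaker pi bond is in fact the richer store), and it expected a reaction that runs downhill. It expected the nitro and cyano groups to keep their conjugation.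

The level is ωB97M-V/def2-TZVP//B3LYP-D3(BJ)/def2-SVP in the gas phase, the energies are given in electronic energy and a barrier is counted from the separated molecules, unless something else is named. At the saddle point the reacting atoms form a ring of six atoms. The calculation arrives at a barrier that comes to 11.3 kcal/mol above the separated molecules, in electronic energy at ωB97M-V/def2-TZVP//B3LYP-D3(BJ)/def2-SVP in the gas phase. The blind forecast of 19.0 kcal/mol for the barrier in electronic energy above the separated molecules at ωB97M-V/def2-TZVP//B3LYP-D3(BJ)/def2-SVP in the gas phase proved 7.7 kcal/mol too high.

The same saddle point carries other numbers when the kind of energy changes. Zero-point energy enters first and yields a barrier that comes to 12.2 kcal/mol above the separated molecules, in electronic energy with zero-point energy at ωB97M-V/def2-TZVP//B3LYP-D3(BJ)/def2-SVP in the gas phase. The enthalpy scale carries a barrier that comes to 11.8 kcal/mol above the separated molecules, in enthalpy at ωB97M-V/def2-TZVP//B3LYP-D3(BJ)/def2-SVP in the gas phase. The free energy of activation is the Gibbs energy of the saddle point minus that of the separated molecules, each in a chosen standard state. The harmonic treatment gives a barrier that comes to 25.6 kcal/mol above the separated molecules, in free energy (harmonic, 1 atm) at ωB97M-V/def2-TZVP//B3LYP-D3(BJ)/def2-SVP in the gas phase. Treating the low modes separately leads to a barrier that comes to 26.3 kcal/mol above the separated molecules, in free energy (low modes after Grimme, 1 atm) at ωB97M-V/def2-TZVP//B3LYP-D3(BJ)/def2-SVP in the gas phase. The other standard state appears in a barrier that comes to 23.7 kcal/mol above the separated molecules, in free energy (harmonic, 1 M) at ωB97M-V/def2-TZVP//B3LYP-D3(BJ)/def2-SVP in the gas phase and in a barrier that comes to 24.5 kcal/mol above the separated molecules, in free energy (low modes after Grimme, 1 M) at ωB97M-V/def2-TZVP//B3LYP-D3(BJ)/def2-SVP in the gas phase.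

The method can vary while the structures stay fixed. Keeping the structures of the saddle point and of the minima on both sides as B3LYP-D3(BJ)/def2-SVP gave them, the barrier in electronic energy above the separated molecules in the gas phase is 5.6 kcal/mol at B3LYP-D3(BJ)/def2-SVP, 11.1 kcal/mol at M06-2X/def2-TZVP, 5.1 kcal/mol at PBE0-D3(BJ)/def2-SVP, 9.8 kcal/mol at ωB97X-D/def2-SVP and 11.3 kcal/mol at ωB97M-V/def2-TZVP. Set against the level of the geometries, in electronic energy in the gas phase, the change from B3LYP-D3(BJ)/def2-SVP to M06-2X/def2-TZVP//B3LYP-D3(BJ)/def2-SVP raises the barrier, counted from the separated molecules, by 5.5 kcal/mol. For the next method, in electronic energy in the gas phase, the change from B3LYP-D3(BJ)/def2-SVP to ωB97X-D/def2-SVP//B3LYP-D3(BJ)/def2-SVP raises the barrier, counted from the separated molecules, by 4.2 kcal/mol. Finally, in electronic energy in the gas phase, the change from B3LYP-D3(BJ)/def2-SVP to PBE0-D3(BJ)/def2-SVP//B3LYP-D3(BJ)/def2-SVP moves the barrier, counted from the separated molecules, by 0.5 kcal/mol: the two values count as about the same.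

The step leads to the ring `N#CC1=CCC([N+](=O)[O-])=C(C(F)(F)F)C1`. The path ends with a -83.4 kcal/mol reaction energy between the minima at the two ends of the path, in electronic energy at ωB97M-V/def2-TZVP//B3LYP-D3(BJ)/def2-SVP in the gas phase. The geometry's own method returns a -82.9 kcal/mol reaction energy between the minima at the two ends of the path, in electronic energy at B3LYP-D3(BJ)/def2-SVP in the gas phase. The calculation adds a -85.1 kcal/mol reaction energy between the separate, relaxed molecules of the two sides, in electronic energy at ωB97M-V/def2-TZVP//B3LYP-D3(BJ)/def2-SVP in the gas phase. The blind forecast of -48.0 kcal/mol for the reaction energy in electronic energy between the separate, relaxed molecules of the two sides at ωB97M-V/def2-TZVP//B3LYP-D3(BJ)/def2-SVP in the gas phase proved 37.1 kcal/mol too high.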